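The bonds to make in `[CH2:3]=[N+:5]=[N-:1].COC(=O)[C:6]#[N:7]>>COC(=O)[C:6]1=[N:7][N:1]=[N:5][CH2:3]1` are C3-C6 and N1-N7, and no bond has to break outright. As drawn, from left to right, this step is a 1,3-dipolar cycloaddition of a diazo compound to a nitrile. On the left stands diazomethane, a chain of three heavy atoms: the methylene carbon C3 is double-bonded to the central N5, which carries the formal positive charge, and N5 is double-bonded to the terminal N1, which carries the formal negative charge. Its partner is methyl cyanoformate, in which C6 is triple-bonded to N7 and also bears the methyl ester group through its carbonyl carbon. N7 has no substituent. On the right stands one neutral molecule, a triazole whose five-membered ring runs C3, C6, N7, N1, N5. C3-N5 drops to a single bond, the triple bond C6-N7 becomes a double bond, and the formal charges on N5 and N1 are gone. By reaction energy is meant the difference between the separate, relaxed molecules of the two sides; the geometries come from B3LYP-D3(BJ)/def2-SVP and stay the same at both levels; all energies are electronic energies in the gas phase. This step's reaction energy is -16.8 kcal/mol at B3LYP-D3(BJ)/def2-SVP and -20.8 kcal/mol at ωB97M-V/def2-TZVP; the shift is -4.0 kcal/mol. Over 63 counted steps of this class, the median shift is -2.8 kcal/mol and eight of ten fall between -4.2 kcal/mol and -0.4 kcal/mol; this step is among those counted and lies inside that span. For a further step in this class, its reaction energy at B3LYP-D3(BJ)/def2-SVP less 2.8 kcal/mol stands for the one at ωB97M-V/def2-TZVP, usually to within 2.4 kcal/mol, as far as that span reaches from the median; such a margin covers the move from one level to the other and says nothing of the error left at the second. This step by the rule: -16.8 kcal/mol less 2.8 kcal/mol comes to -19.6 kcal/mol; the value computed at ωB97M-V/def2-TZVP is -20.8 kcal/mol, a gap of 1.2 kcal/mol, inside the margin.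

How often such an estimate holds was counted on some computed cases of the class; for further cases it may hold less often.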